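`C[S@@:9](=[O:5])[CH2:6][CH2:1]C=O>>C[S:9][OH:5].O=C[CH:1]=[CH2:6]`

`C[S@@:9](=[O:5])[CH2:6][CH2:1]c1ccco1>>C[S:9][OH:5].c1coc([CH:1]=[CH2:6])c1`

Taken from left to right as drawn, each of the two reactions is a sulfoxide syn elimination.

The single change between the two structures is the group on C1: a formyl group in the formyl member, a 2-furyl ring in the 2-furyl member. The left-hand side of each reaction is one molecule, a sulfoxide with a methyl group and the oxygen O5 on S9. From S9 a chain runs through C6 to C1, and H1 is one of the two hydrogens on C1. The right-hand side of each reaction is two molecules. One is the same for both members: a methyl group on S9, with S9 bonded to O5 and O5 bonded to the former H1. The other holds C1 and C6 as an alkene, and it is the one that differs between the members. The right-hand side has the new bond H1-O5, while H1-C1 and C6-S9 are gone. C1-C6 rises to a double bond, and the sulfur-oxygen bond is drawn double on the left and single on the right. On both sides the changed group is bonded directly to C1, an atom whose bonds change, and it stands next to C6 and H1.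

Two reaction energies within 1.0 kcal/mol of each other are too close to call; otherwise the more negative one is named as the lower; what is compared throughout is the reaction energy at B3LYP-D3(BJ)/def2-SVP in the gas phase; right-hand side less left-hand side, taken between the separate, relaxed molecules of the two sides: that is either member's reaction energy; the same structures, optimised at B3LYP-D3(BJ)/def2-SVP, are used for both kinds of energy, and the harmonic frequencies come from that level; each free energy is that of ideal gases at 1 atm and 298.15 K; both reactions split one molecule into two; the entropy gained with the new free motion enters only the free energy, with a minus sign.

In electronic energy, 11.4 kcal/mol is computed as the reaction energy of the formyl member, 7.1 kcal/mol as that of the 2-furyl member; the difference comes to 4.3 kcal/mol, and the lower value belongs to the 2-furyl member.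

In free energy the reaction energy of the formyl member is -3.1 kcal/mol and that of the 2-furyl member -7.1 kcal/mol, so that the 2-furyl member lies 4.0 kcal/mol lower.

The 2-furyl member's reaction energy less the formyl member's equals the energy of an exchange on paper, in which the 2-furyl member's reaction runs forwards and the formyl member's backwards.

From electronic energy to free energy, -14.5 kcal/mol is the shift of the formyl member's reaction energy and -14.2 kcal/mol that of the 2-furyl member's; the difference was -4.3 kcal/mol and becomes -4.0 kcal/mol: a change of 0.3 kcal/mol.

The count for this class covers 80 pairs built from 76 reactions: one reaction energy shifts by 15.6 kcal/mol and a pair's difference by 0.8 kcal/mol (median sizes); in eight pairs out of ten the difference changes by 1.4 kcal/mol at most; a lower member can be named in electronic energy in 46 pairs: in free energy the same member is lower in 36, the other in none, and the call is too close in 10; this pair was itself counted for the class.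

On a further pair from this class, carry the difference in electronic energy over unchanged; eight times out of ten the difference in free energy lies within 1.4 kcal/mol of that; of the 46 ranked pairs the ranking survives in 36; a difference changes by 0.8 kcal/mol in the median, a reaction energy on its own shifts by 15.6 kcal/mol: at least twice as much; the accuracy of the harmonic treatment is not what these counts test.

This pair's own difference changes by 0.3 kcal/mol between the two settings, within the rule's 1.4 kcal/mol; in electronic energy as in free energy, the lower reaction energy belongs to the 2-furyl member.

How often such an estimate holds was counted on some computed cases of the class; for further cases it may hold less often.

B3LYP-D3(BJ)/def2-SVP puts the electronic reaction energies too low: on the same geometries ωB97M-V/def2-TZVP gives +17.4 kcal/mol for the formyl member and +16.1 kcal/mol for the 2-furyl member. In free energy, by the same corrections as above, they become +2.9 kcal/mol for the formyl member and +1.9 kcal/mol for the 2-furyl member, so there the two reaction energies are too close to rank. In free energy the step for the formyl member is therefore uphill, not downhill.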